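`[Pd+:5](<-[P:3](C)(C)c1ccccc1)([c:4]1cnn(C)c1-c1c(ccc(c1)NC(=O)Nc1ccc(cc1)N(C)C)OC)<-[OH:1][B-:2]1(OCCO1)[c:6]1ccc(cc1)F`

We start with the aryl groups: the pyrazole ring sits on Pd5 through C4, and the fluorophenyl ring sits on B2 through C6. Here is the step on our board: `[Pd+:5](<-[P:3](C)(C)c1ccccc1)([c:4]1cnn(C)c1-c1c(ccc(c1)NC(=O)Nc1ccc(cc1)N(C)C)OC)<-[OH:1][B-:2]1(OCCO1)[c:6]1ccc(cc1)F>>[Pd:5]([c:6]1ccc(F)cc1)([c:4]1cnn(C)c1-c1cc(ccc1OC)NC(=O)Nc1ccc(N(C)C)cc1)(<-[OH:1][B:2]1OCCO1)<-[P:3](C)(c1ccccc1)C`. What happens here is a transmetalation from a bound boronate. The pyrazole carries a methyl on nitrogen and, beside it, a methoxyphenyl group whose urea leads out to a dimethylaminophenyl ring. Pd5 carries dimethylphenylphosphine through P3. On the boron side, B2 sits in a ring with both oxygens of an ethanediol unit, and the hydroxy group O1 links B2 to Pd5. C6 already touches Pd5 at the start, though the drawing shows no bond between the two. C6 leaves B2 for Pd5. A neural network potential, OrbMol v2, supplied both geometries and energies.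

The forecaster saw only the drawing and read a cationic palladium center paired with an anionic boronate, held together through the hydroxy oxygen O1. It judged that C6 already leaned into the site opposite P3 and that the ring of Pd5, O1, B2 and C6 was preorganized, leaving the fluoroaryl ring to slide from B2 onto Pd5. It granted that the para fluorine took a little from the nucleophilicity of C6, but it held that the electron-rich boronate and the electrophilic cationic metal outweighed this, and that facing a phosphine rather than the strongly donating C4 helped further. It therefore expected a small barrier, mostly the cost of tilting the ring and stretching C6-B2. For the overall energy it set the neutralized charge pair, the strong metal-aryl bond and the return of boron to a neutral planar state against the weak donor O1 left loosely held opposite C4 and the aryl groups ending up side by side, and it committed to a clearly downhill step. Taking the step as early and exothermic, it placed the saddle with C6 still bonded to B2 and Pd5-C6 only modestly longer than its final value.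

Now we put the calculation on the board beside that forecast. The zero is the first minimum, the scale gas-phase electronic energy. The path crosses a saddle point 9.7 kcal/mol above the start. Only one starting conformer was followed. On the barrier the forecaster said 7.0 kcal/mol, which is 2.7 kcal/mol too low. Counted from the start, the final form is 3.2 kcal/mol lower, leaving 12.9 kcal/mol for the reverse step. The guess for end minus start, -16.0 kcal/mol, lay 12.8 kcal/mol too low. The potential was fitted to reproduce ωB97M-V/def2-TZVPD.

Next we follow the travelling carbon from both of its partners. Pd5-C6 moves from 2.35 Å through 2.15 Å at the transition state to 2.04 Å. The forecast of 2.25 Å for the forming bond at the saddle point was 0.10 Å too long. C6-B2 is 1.65 Å in the form it leaves and 2.01 Å at the transition state. The forecast of 1.82 Å for the breaking bond at the saddle point was 0.19 Å too short. The angle Pd5-C6-B2 is 86° in the form it leaves and 76° at the transition state.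

Then we go around the ring to the oxygen. B2-O1 moves from 1.54 Å through 1.45 Å at the transition state to 1.38 Å. Pd5-O1 is 2.12 Å in the form it leaves and 2.15 Å at the transition state. Last we draw the frame around the metal. Pd5-C4 stays at 1.97 Å throughout. The angle C4-Pd5-O1 goes from 173° in the form it leaves to 171° at the transition state and to 177° in the form it reaches. Around Pd5, C6 faces P3 and O1 faces C4 at the transition state. Only this step of the coupling was computed, starting from the bound boronate.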